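`CC(C)[C:5]#[N+:3][O-:6].OC[C:8]#[CH:1]`

Student: Can you walk me through how these two molecules join into one ring?

Tutor: Gladly. We start with the ring of five atoms in which the bonds change: C5, N3, O6, C8 and C1. Here is the step as drawn, with those atoms labelled: `CC(C)[C:5]#[N+:3][O-:6].OC[C:8]#[CH:1]>>CC(C)[c:5]1[n:3][o:6][c:8](CO)[cH:1]1`. The step drawn here, read from left to right, is a 1,3-dipolar cycloaddition of a nitrile oxide to an alkyne.

Take the left-hand partner. Its C5 carries the isopropyl group and is joined by a triple bond to N3. N3 bears the positive formal charge and is bonded to O6, which bears the negative one. In the other partner, C8 carries the hydroxymethyl group and is joined by a triple bond to C1, the carbon with the hydrogen on it. Now read the right-hand side. C5 is bonded to C1, O6 is bonded to C8, and the five atoms make up a ring with the isopropyl group on C5 and the hydroxymethyl group on C8. Two bonds form, then: C5-C1 and O6-C8. N3-O6, C5-N3 and C1-C8 lie in that ring as well, between the same atoms as on the left.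

Let us follow the path from the reactant end to the product end, with two conventions in place. Unless the sentence names something else, read every energy as electronic energy at B3LYP-D3(BJ)/def2-SVP in the gas phase and every barrier as measured from the complex of the two partners. By bond order is meant the Wiberg bond order in the IAO basis, by charge the IAO charge.

Look at the atom pairs C5 with C1 and O6 with C8. Once 3% of the stretch of the path in which the bonds change lies behind, the electronic energy at B3LYP-D3(BJ)/def2-SVP in the gas phase has come to 12.1 kcal/mol above the complex of the two partners; C5-C1 measures 2.42 Å (bond order 0.09), O6-C8 measures 2.69 Å (0.05).

Where does the transition state lie? The transition state lies at 21% of the stretch of the path in which the bonds change. And how high is it? The calculation gives a 16.1 kcal/mol barrier at B3LYP-D3(BJ)/def2-SVP in the gas phase, in electronic energy, above the complex of the two partners. Beside it stands an 18.6 kcal/mol barrier at ωB97M-V/def2-TZVP//B3LYP-D3(BJ)/def2-SVP in the gas phase, in electronic energy, above the complex of the two partners.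

How far have C5-C1 and O6-C8 come at the transition state, taken on average? Early or late is judged here by the bond orders: on average the two forming bonds have come 19% of their way at the transition state (early under 40%, late over 60%), which makes it early; the place on the way, in per cent of the stretch, is a second measure.

Do C5-C1 and O6-C8 change together, or one after the other? Along the path C5-C1 changes before O6-C8. By what point of the stretch has each of them reached the middle of its change? C5-C1 has made half of its change by 38% of the stretch of the path in which the bonds change, and O6-C8 has made half of its change by 60% of that stretch. The path runs in one stage.

Turn back to C5-C1 and O6-C8 once more. Once 97% of the stretch of the path in which the bonds change lies behind, the electronic energy at B3LYP-D3(BJ)/def2-SVP in the gas phase has come to 63.0 kcal/mol below the complex of the two partners; C5-C1 measures 1.46 Å (bond order 1.17), O6-C8 measures 1.48 Å (1.02). At 97% of that stretch the path is not yet at its end: the energy there lies 8.9 kcal/mol above the minimum at the product end of the path. Over the whole path, the computed figure is a -71.9 kcal/mol reaction energy at B3LYP-D3(BJ)/def2-SVP in the gas phase, in electronic energy, between the minima at the two ends of the path.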